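`C[C:8]#[N+:2][O-:7].C[C:4](C)=[N:9]C(F)(F)F>>C[C:8]1=[N:2][O:7][C:4](C)(C)[N:9]1C(F)(F)F`

`[CH:8]#[N+:2][O-:7].C[C:4](C)=[N:9]C(F)(F)F>>C[C:4]1(C)[O:7][N:2]=[CH:8][N:9]1C(F)(F)F`

As drawn, from left to right, either reaction is a 1,3-dipolar cycloaddition of a nitrile oxide to an imine.

One thing changes between the two drawings: the group on C8 of the nitrile oxide, a methyl group in the methyl member and a hydrogen atom in the hydrogen member. Everything else is shared. The nitrile oxide is a chain of three atoms, with C8 triply bonded to N2 and N2 singly bonded to O7; N2 carries a formal plus charge and O7 a formal minus charge. The partner is the same imine in both members: C4 carries two methyl groups and is double-bonded to N9, and N9 carries a trifluoromethyl group. In both reactions two bonds form, C8-N9 at one end of the chain and O7-C4 at the other. No bond breaks as drawn. In the same step, C4-N9 drops to a single bond and C8-N2 goes from triple to double. The varied group sits directly on a reacting atom: C8 is one end of the new bond C8-N9. Each product is a neutral ring of five atoms, running C8, N2, O7, C4, N9 and back to C8, and it keeps the group on C8 that its member started with.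

The zero of both barriers is the separated molecules; a gap is called only where it is larger than 1.0 kcal/mol; every barrier below is computed at B3LYP-D3(BJ)/def2-SVP in the gas phase; both kinds of energy rest on the geometries computed at B3LYP-D3(BJ)/def2-SVP, and the harmonic frequencies are computed there too; for the free energies every molecule counts as an ideal gas at 1 atm and 298.15 K; at the saddle point the two molecules move as one: of two molecules' translation and rotation only one molecule's is left, and the free energy counts that loss where the electronic energy does not.

The methyl member comes to a barrier of 5.5 kcal/mol in electronic energy, the hydrogen member to one of 8.8 kcal/mol; between the two lies a gap of 3.3 kcal/mol, the methyl member being the lower.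

In free energy one finds a barrier of 19.3 kcal/mol for the methyl member and of 22.1 kcal/mol for the hydrogen member; between the two lies a gap of 2.8 kcal/mol, the methyl member being the lower.

Between electronic energy and free energy the two barriers move by +13.8 kcal/mol (the methyl member) and +13.3 kcal/mol (the hydrogen member); the gap, the hydrogen member's barrier less the methyl member's, goes from +3.3 kcal/mol to +2.8 kcal/mol: a move of 0.5 kcal/mol.

Across 70 counted pairs of 61 reactions in this class, the median size of a barrier's move is 13.1 kcal/mol, that of a gap's move 0.8 kcal/mol; 1.5 kcal/mol or less holds for eight of ten gaps; counted over the 59 pairs whose gap is called in electronic energy: the same order in free energy in 46, the other order in none, too close to call in 13; this pair is one of those counted.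

With a further pair of the class in view, the gap in electronic energy carries over to free energy as it is, within 1.5 kcal/mol in eight cases of ten; a single barrier is another matter: its median move, 13.1 kcal/mol, is at least twice the gap's, 0.8 kcal/mol; these numbers leave aside how near the harmonic treatment comes to the truth.

For this pair the gap's move is 0.5 kcal/mol: within the 1.5 kcal/mol of eight in ten; the pair's order holds: the methyl member has the lower barrier in electronic energy and in free energy.

How often such an estimate holds was counted on some computed cases of the class; for further cases it may hold less often.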